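In `C/[N:9]=[C:1](\C)[O:8][c:7]1cccc(C2CC2)c1>>C[N:9]([C:1](C)=[O:8])[c:7]1cccc(C2CC2)c1`, the bond C7-N9 has to be made and the bond C7-O8 has to be broken. As drawn, from left to right, this step is a Chapman rearrangement. The reactant is an aryl imidate, a single neutral molecule with no formal charge on any atom. The carbon C1 carries a methyl group and two heteroatoms: a single bond joins it to O8 and a double bond joins it to N9. Besides that double bond, N9 bears a methyl group and a lone pair. O8 links C1 to C7, a carbon of a benzene ring. That six-membered ring has a second substituent, a cyclopropyl group, on the ring carbon meta to C7, with one ring carbon between the two positions; the other four ring positions carry hydrogen. C7 itself carries no hydrogen: its neighbours are two ring carbons and O8. The group that changes partner is the whole aryl ring, attached through C7, which exchanges O8 for N9 as its heteroatom neighbour. O8 and N9 are each attached to C1 in reactant and product alike. The other two changes are changes of order at C1: O8-C1 rises to a double bond and C1-N9 drops to a single bond. No hydrogen changes place, and the two methyl groups and the cyclopropyl group keep their attachments. The product `C[C:1](=[O:8])[N:9](C)[c:7]1cccc(C2CC2)c1` is a tertiary amide and an isomer of the reactant. New in it are the bond C7-N9 and a carbonyl group at C1; N9 now bears three carbon substituents, namely C1, C7 and its methyl group, and O8 bears C1 alone. Geometries from B3LYP-D3(BJ)/def2-SVP; on them electronic energies in the gas phase, barriers from the reactant at its lowest located minimum. This step's barrier reads 43.4 kcal/mol at M06-2X/def2-TZVP and 40.3 kcal/mol at ωB97M-V/def2-TZVP, a move by -3.1 kcal/mol. That move has a median of -3.0 kcal/mol in its class (102 steps computed alike) and runs from -3.7 kcal/mol to -2.7 kcal/mol in eight of ten: this step lies inside that span. The barrier at M06-2X/def2-TZVP with the class's median added came within 0.7 kcal/mol of the barrier at ωB97M-V/def2-TZVP in eight of ten or more of these steps: allow for as much on a next step of the class. Tried on this step: 40.4 kcal/mol expected, 40.3 kcal/mol found at ωB97M-V/def2-TZVP: off by 0.1 kcal/mol, inside the allowance.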